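Start with what sits on the reacting atoms in `COC(=O)CC[C@H:3]([CH3:1])[N+:8](C)(C)[O-:9]>>COC(=O)CC[CH:3]=[CH2:1].C[N:8](C)[OH:9]`. As drawn, from left to right, this step is a Cope elimination.

What does C3 carry? It is a stereocentre with one hydrogen, the methyl carbon C1, the nitrogen N8, and a chain that runs through two methylene groups to the ester group. And what does N8 carry? Besides C3 it bears two methyl groups and the oxygen O9, with a formal plus charge on N8 and a formal minus charge on O9. One of the three hydrogens on C1 is named H1.

Which bonds change? Two bonds break, H1-C1 and C3-N8, and one bond forms, H1-O9. C1-C3 rises to a double bond. What do you have on the right? Two neutral molecules. In the ester, the chain now ends in that double bond, with one hydrogen on C3 and two on C1. In the other molecule, O9 now bears the former H1.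

Both barriers start from the reactant at its lowest located minimum; B3LYP-D3(BJ)/def2-SVP, gas phase, is the level of geometries, harmonic frequencies and energies alike; in this class one molecule passes through the saddle point. At absolute zero the vibrations still hold energy, the zero-point energy; its change up to the saddle point corrects the electronic barrier. This step's barrier goes from 19.6 kcal/mol in electronic energy to 15.2 kcal/mol with zero-point energy: by -4.4 kcal/mol. Among 86 steps of this class the correction runs from -4.8 kcal/mol to -3.6 kcal/mol in four cases of five, with -4.3 kcal/mol as its median; the step told here lies inside that range. With only the electronic barrier of a further step in hand: take off 4.3 kcal/mol, keep 0.7 kcal/mol as margin; at least four of five counted steps lay inside. 19.6 kcal/mol less 4.3 kcal/mol leaves 15.3 kcal/mol; computed: 15.2 kcal/mol; the gap, 0.1 kcal/mol, lies inside the margin.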